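A: The forecaster had the structures, the bonds that change, the level, the medium and the question, and it saw no number of the calculation. The reactant is `[CH2:7]=[CH:2]/[CH:3]=[CH:4]/CCC[C:1](=[CH2:5])OC`, and the product is `CO[C@]12CCC=C[C@H]1CCC2`.

B: What can anyone read off those two drawings?

A: A diene runs from C4 to C7, with double bonds at C3-C4 and C7-C2. C1 and C5 share a third double bond, and C1 carries the methoxy group. A chain of three methylene groups links C1 to C4. The product is a five-membered ring fused to a six-membered ring.

B: And the bonds that change?

A: C7-C5 and C4-C1 are the new bonds. C2-C3 rises to a double bond, while C3-C4, C7-C2 and C5-C1 each drop to a single bond. C1 ends up bonded to the oxygen, to C5, to C4 and to the chain. C5 and C7 start as methylene ends and finish as ring methylene groups. The transition state in question has the cis shape.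

B: What did the forecaster picture for the two new bonds?

A: The forecaster reasoned that C1 would become a quaternary center, so it expected C4-C1 to be the longer bond at the transition state. It thought the unsubstituted C5 would pair with C7 in the shorter, more advanced bond.

B: And the look of the transition state as a whole?

A: The forecaster judged that neither bond would be close to its final length. It pictured a diene only partly flattened toward the new ring, so it concluded that the transition state would be central.

B: How high did it place the climb?

A: The forecaster thought the diene unactivated and the pairing with the methoxy-bearing alkene only weakly polarized. It expected a barrier close to that of a plain diene with a plain alkene. The tether should help through preorganization, and bending the chain should cost a little.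

B: Now the calculation. On what footing do its energies stand?

A: What follows is electronic energy at ωB97M-V/def2-TZVP on geometries from B3LYP-D3(BJ)/def2-SVP in the gas phase wherever nothing else is named, with each barrier counted from the reactant at its lowest located minimum. For this ring closure the calculation gives a barrier in electronic energy above the reactant at its lowest located minimum at ωB97M-V/def2-TZVP//B3LYP-D3(BJ)/def2-SVP in the gas phase that comes to 32.0 kcal/mol. The blind forecast of 26.0 kcal/mol for the barrier in electronic energy above the reactant at its lowest located minimum at ωB97M-V/def2-TZVP//B3LYP-D3(BJ)/def2-SVP in the gas phase came out 6.0 kcal/mol too low.

B: And from reactant to product?

A: Across the whole step stands a -32.7 kcal/mol reaction energy in electronic energy between the separate, relaxed molecules of the two sides at ωB97M-V/def2-TZVP//B3LYP-D3(BJ)/def2-SVP in the gas phase.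

B: Back to the geometry. What of the bond between the two methylene ends?

A: The computed path has C7-C5 measuring 1.53 Å at the product end of the path and C7-C5 measuring 2.07 Å at the transition state. The forecast of 2.15 Å for C7-C5 came out 0.08 Å too long, which counts as a hit.

B: And the bond that makes the quaternary center?

A: Here we find C4-C1 measuring 1.57 Å at the product end of the path and C4-C1 measuring 2.38 Å at the transition state. The forecast of 2.38 Å for C4-C1 came out exactly right, which counts as a hit.

B: Lengths are one measure. What do the bond orders say?

A: Charges are IAO charges and bond orders are Wiberg bond orders in the IAO basis, at B3LYP-D3(BJ)/def2-SVP. The two new bonds show C7-C5 with a bond order of 0.49 at the transition state and C4-C1 with a bond order of 0.29. The three drawn double bonds show C7-C2 with a bond order of 1.41, C3-C4 with a bond order of 1.50 and C5-C1 with a bond order of 1.40. In the middle of the diene stands C2-C3 with a bond order of 1.40.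

B: What about the charges on the two alkene carbons?

A: For the methylene end the calculation sets C5 with a charge of -0.41 e at the reactant end of the path beside C5 with a charge of -0.32 e at the transition state. For the carbon with the methoxy group it sets C1 with a charge of 0.21 e at the reactant end of the path beside C1 with a charge of 0.20 e at the transition state.

B: How far have the new bonds come, as a share of their whole change?

A: C7-C5 stands at 49% of its change in bond order, and C4-C1 stands at 30% of its change in bond order. On average the two forming bonds stand at 39% of their change in bond order. The saddle point has a synchronicity of 0.76 at the transition state. Along the path the bonds change in one stage.

B: Where does that place the transition state on the path?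

A: The blind forecast that the transition state would be central does not hold: the transition state is early.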